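`C[C@@H:2](O)[C@H:7](C=O)[OH:6]`

Three bonds change as the structures are drawn: C2-C7 breaks, C7-H7 breaks, and C2-H7 forms. The reactant `C[C@@H:2](O)[C@H:7](C=O)[OH:6]` carries a hydroxyl group on C2 and the hydroxyl oxygen O6 on C7, and C7 also holds the aldehyde group and H7. The hydrogen H7 leaves C7 and ends on the neighbouring carbon C2 while the bond between these two carbons is given up, so the chain falls into two fragments. The fragment that contains C2 is `C[CH2:2]O`, a closed-shell alcohol. The fragment that contains C7 is `[O-]C=[C+:7][OH:6]`, drawn with a formal positive charge on C7 and a formal negative charge on the former aldehyde oxygen. At the saddle point the reacting atoms C2, H7 and C7 form a ring of three atoms. The whole reaction is `C[C@@H:2](O)[C@H:7](C=O)[OH:6]>>[O-]C=[C+:7][OH:6].C[CH2:2]O`.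

The geometries of the saddle point and of the minima on both sides were optimised at B3LYP-D3(BJ)/def2-SVP. How high is the barrier for a hydrogen shift across a carbon-carbon bond that is itself being cut? How does the number move when the energy is evaluated at other levels? By convention, energies are given in electronic energy at B3LYP-D3(BJ)/def2-SVP in the gas phase, unless something else is named, and a barrier is counted from the minimum at the reactant end of the path. For the climb to the saddle point the calculation gives a barrier in electronic energy above the minimum at the reactant end of the path at B3LYP-D3(BJ)/def2-SVP in the gas phase that comes to 88.0 kcal/mol. For the separation into the two fragments it gives a reaction energy of 65.7 kcal/mol in electronic energy between the minima at the two ends of the path at B3LYP-D3(BJ)/def2-SVP in the gas phase.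

The level nearest in name comes next. There the calculation gives a barrier in electronic energy above the minimum at the reactant end of the path at B3LYP/def2-SVP//B3LYP-D3(BJ)/def2-SVP in the gas phase that comes to 87.2 kcal/mol. Between these two levels, at B3LYP-D3(BJ)/def2-SVP, in electronic energy, the D3(BJ) dispersion term moves the barrier, counted from the minimum at the reactant end of the path, by 0.8 kcal/mol, which counts as about the same. The fragmentation comes with a reaction energy of 64.5 kcal/mol in electronic energy between the minima at the two ends of the path at B3LYP/def2-SVP//B3LYP-D3(BJ)/def2-SVP in the gas phase.

Next come the two levels with the other basis set, each as a single-point evaluation. One of them yields a barrier in electronic energy above the minimum at the reactant end of the path at M06-2X/def2-TZVP//B3LYP-D3(BJ)/def2-SVP in the gas phase that comes to 91.5 kcal/mol. Against the geometry's own level, going from B3LYP-D3(BJ)/def2-SVP to M06-2X/def2-TZVP//B3LYP-D3(BJ)/def2-SVP, in electronic energy in the gas phase, raises the barrier, counted from the minimum at the reactant end of the path, by 3.4 kcal/mol. The same level yields a reaction energy of 70.9 kcal/mol in electronic energy between the minima at the two ends of the path at M06-2X/def2-TZVP//B3LYP-D3(BJ)/def2-SVP in the gas phase. What does the remaining level give for the same two quantities? For the climb the calculation gives a barrier in electronic energy above the minimum at the reactant end of the path at ωB97M-V/def2-TZVP//B3LYP-D3(BJ)/def2-SVP in the gas phase that comes to 91.2 kcal/mol. For the fragmentation it gives a reaction energy of 68.1 kcal/mol in electronic energy between the minima at the two ends of the path at ωB97M-V/def2-TZVP//B3LYP-D3(BJ)/def2-SVP in the gas phase. Against the geometry's own level, going from B3LYP-D3(BJ)/def2-SVP to ωB97M-V/def2-TZVP//B3LYP-D3(BJ)/def2-SVP, in electronic energy in the gas phase, raises the barrier, counted from the minimum at the reactant end of the path, by 3.1 kcal/mol.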